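In `COC(=O)[C:4]1=[C:8](OC(F)(F)F)[C@H:1]2O[C@@H:6]1[CH:5]=[CH:2]2>>COC(=O)[c:4]1[c:8](OC(F)(F)F)[cH:1]o[cH:6]1.[CH:2]#[CH:5]` the bonds that have to go are C1-C2 and C6-C5, and no bond has to be made between atoms that were apart in the reactant. The labelled structure shows what surrounds them. C1 is joined to the ring oxygen, to C8 and to C2; C6 is joined to the same oxygen, to C4 and to C5. C8-C4 is one double bond of the reactant, with the trifluoromethoxy group on C8 and the ester group on C4. C5-C2 is the other double bond. With the two breaking bonds gone, C1-C8 rises to a double bond, C4-C6 rises to a double bond, C8-C4 drops to a single bond and C5-C2 rises to a triple bond. The five-membered ring that holds the oxygen survives and becomes the furan, with both substituents still attached. The step drawn here, read from left to right, is a retro-Diels-Alder loss of an alkyne from a 7-oxanorbornadiene to a furan.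

How high does the saddle point of this step stand above the bicyclic reactant? Is that height a single number, or does it shift with the level of theory on the same geometries? What does a continuum solvent do to it? And where does the path end in energy?

A height needs a convention: what follows is electronic energy at ωB97M-V/def2-TZVP on geometries from B3LYP-D3(BJ)/def2-SVP in the gas phase wherever nothing else is named, with each barrier counted from the minimum at the reactant end of the path. The calculation assigns this saddle point a 43.2 kcal/mol barrier in electronic energy above the minimum at the reactant end of the path at ωB97M-V/def2-TZVP//B3LYP-D3(BJ)/def2-SVP in the gas phase. That figure belongs to one method and one basis set, and the same structures can be evaluated with others. On the geometries optimised at B3LYP-D3(BJ)/def2-SVP, the saddle point's and those of the minima on both sides, the barrier in electronic energy above the minimum at the reactant end of the path in the gas phase comes to 38.7 kcal/mol at B3LYP-D3(BJ)/def2-SVP, 36.9 kcal/mol at B3LYP-D3(BJ)/def2-TZVP, 44.3 kcal/mol at ωB97X-D/6-311+G(d,p) and 43.2 kcal/mol at ωB97M-V/def2-TZVP.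

Two of these values can be held against the level on which the geometries were optimised. Set against B3LYP-D3(BJ)/def2-SVP, B3LYP-D3(BJ)/def2-TZVP//B3LYP-D3(BJ)/def2-SVP lowers the barrier, counted from the minimum at the reactant end of the path, by 1.8 kcal/mol, both in electronic energy in the gas phase. The second comparison has the same reference. Set against B3LYP-D3(BJ)/def2-SVP, ωB97X-D/6-311+G(d,p)//B3LYP-D3(BJ)/def2-SVP raises the barrier, counted from the minimum at the reactant end of the path, by 5.6 kcal/mol, both in electronic energy in the gas phase.

Four further comparisons remain. Going from the gas phase to a conductor-like polarizable continuum model of acetonitrile at B3LYP-D3(BJ)/def2-SVP, in electronic energy, moves the barrier, counted from the minimum at the reactant end of the path, by 0.1 kcal/mol, which counts as about the same. A second comparison of the same form comes next. Going from the gas phase to the SMD (solvation model based on density) continuum model of acetonitrile at B3LYP-D3(BJ)/def2-SVP, in electronic energy, raises the barrier, counted from the minimum at the reactant end of the path, by 1.1 kcal/mol. The third has that form too. Going from the gas phase to a conductor-like polarizable continuum model of toluene at B3LYP-D3(BJ)/def2-SVP, in electronic energy, moves the barrier, counted from the minimum at the reactant end of the path, by 0.0 kcal/mol, which counts as about the same. The fourth completes the set. Going from the gas phase to the SMD (solvation model based on density) continuum model of toluene at B3LYP-D3(BJ)/def2-SVP, in electronic energy, raises the barrier, counted from the minimum at the reactant end of the path, by 1.4 kcal/mol.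

What remains is where the path ends, at `COC(=O)c1cocc1OC(F)(F)F` and `C#C`. The step has a reaction energy of 13.4 kcal/mol in electronic energy between the minima at the two ends of the path at B3LYP-D3(BJ)/def2-SVP in the gas phase. The same path carries a reaction energy of 16.8 kcal/mol in electronic energy between the minima at the two ends of the path at ωB97M-V/def2-TZVP//B3LYP-D3(BJ)/def2-SVP in the gas phase.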